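Start with the groups on the reacting atoms, and take nothing further on trust: the drawing is `C1C[C:4](=[O+:3][O-:6])C1.Fc1cc(F)cc(C[OH:1])c1>>Fc1cc(F)cc(C[O:1][C:4]2([O:3][OH:6])CCC2)c1`. As drawn, from left to right, this step is an addition of the O-H bond of a single water or alcohol molecule across a carbonyl oxide, computed in the gas phase. Partner A is `[O-:6][O+:3]=[C:4]1CCC1`, which bears O3, C4 and O6, and partner B is `[OH:1]Cc1cc(F)cc(F)c1`, which bears O1 and H1.

The ring of partner A has four members. C4 belongs to that ring and carries a double bond to O3, which bears the positive formal charge, while O6, bonded to O3, bears the negative one. In partner B, O1 carries H1 and a methylene group, and that methylene links it to a benzene ring bearing two fluorine atoms. The drawing demands two new bonds, C4-O1 and O6-H1, and O1-H1 breaks. C4-O3 drops to a single bond.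

What has to be known? How long are these bonds at the saddle point, and does the hydrogen leave O1 in concert with its arrival at O6? The optimised saddle point shows 2.09 Å for C4-O1 and 1.37 Å for O6-H1 and 1.11 Å for O1-H1 at the transition state. For scale, the ends of the path have an O1-H1 distance of 1.00 Å at the reactant end of the path, a C4-O1 distance of 1.41 Å at the product end of the path and an O6-H1 distance of 0.98 Å.

Lengths alone leave the position of the saddle point open, and a second measure is needed: bond orders are Wiberg bond orders in the IAO basis, at B3LYP-D3(BJ)/def2-SVP. Where, by that measure, does the structure lie between reactant and product? The three forming and breaking bonds have made 27% of their change in bond order on average at the transition state, and the transition state is early. Does the path pause anywhere? Along the path the bonds change in one stage. And the hydrogen, passing from O1 to O6? Along the path O6-H1 and O1-H1 change together, and at the transition state, O6-H1 and O1-H1 are about equally far along. Which bond carries the motion across the saddle point? The structure has a single imaginary frequency of 540i cm-1, and of the stretching of the three forming and breaking bonds in the imaginary mode, O6-H1 makes up 61%.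

The energies come next, and their terms need fixing: unless something else is named, barriers are counted from the separated molecules and given in free energy (low modes after Grimme, 1 atm), in the gas phase, at ωB97M-V/def2-TZVP//B3LYP-D3(BJ)/def2-SVP. Do the frontier orbitals name one partner as the giver of electrons? The gap from the HOMO of partner A to the LUMO of partner B at B3LYP-D3(BJ)/def2-SVP, 5.2 eV, and the gap from the HOMO of partner B to the LUMO of partner A at B3LYP-D3(BJ)/def2-SVP, 5.2 eV, are about the same. What does it cost to bend each partner into shape? The electronic distortion energy of partner A at B3LYP-D3(BJ)/def2-SVP in the gas phase, 12.5 kcal/mol, and that of partner B, 11.6 kcal/mol, are about the same. Against that cost stands an electronic interaction energy of -37.5 kcal/mol between the two distorted partners at the transition state at B3LYP-D3(BJ)/def2-SVP in the gas phase.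

How high is the barrier? The calculation gives a barrier of 4.3 kcal/mol at ωB97M-V/def2-TZVP//B3LYP-D3(BJ)/def2-SVP in the gas phase, in free energy (low modes after Grimme, 1 atm), above the separated molecules. And where does the step end? It closes with a -33.8 kcal/mol reaction energy at ωB97M-V/def2-TZVP//B3LYP-D3(BJ)/def2-SVP in the gas phase, in free energy (low modes after Grimme, 1 atm), between the separate, relaxed molecules of the two sides.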